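`C[N:5]=[C:3]=N.C[C:2]#[CH:1]`

The ring in which the bonds change has four atoms: C1, C2, C3 and N5. Two of them, N5 and C3, come from `C[N:5]=[C:3]=N`, where they share a double bond. The other two, C2 and C1, are the triple-bonded carbons of `C[C:2]#[CH:1]`.

Which bonds must change to reach `[H]/N=[C:3]1\[C:2](C)=[CH:1][N:5]1C`? C3-C2 forms and N5-C1 forms, and these two new bonds close the ring. As drawn, N5-C3 drops to a single bond. The triple bond C2-C1 is drawn as a double bond in the product.

Which groups sit on the reacting atoms? N5 carries a methyl group and C2 carries another. C1 bears only a hydrogen. C3 keeps its second double bond, to the outer nitrogen with its hydrogen, on both sides of the reaction.

The two new bonds are of different kinds, one between two carbons, one between nitrogen and carbon. How close have the atoms come at the saddle point? The optimised geometry has lengths of 1.73 Å for C3-C2 and 2.34 Å for N5-C1 at the transition state.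

Do the two bonds share the change evenly? A word on the measures used: the charges are IAO charges and the bond orders are of Wiberg's kind, in the IAO basis, at B3LYP-D3(BJ)/def2-SVP on the data set's geometries. By these measures C3-C2 is further along than N5-C1 at the transition state. In shares of the change, C3-C2 has made 59% of its change in bond order at the transition state, and N5-C1 has made 23% of its change in bond order.

What has become of the two multiple bonds inside the ring? The calculation gives an N5-C3 bond order of 1.52 and a C2-C1 bond order of 2.23.

Does the saddle point stand nearer to the reactants or to the product? The calculation's answer rests on the mean: the two forming bonds have made 41% of their change in bond order on average at the transition state, and this is a central transition state.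

Is charge spread unevenly over the four atoms? For the carbon-nitrogen pair the calculation finds C3 with a charge of 0.29 e at the transition state and N5 with a charge of -0.37 e. On the alkyne carbons it finds C1 with a charge of -0.06 e and C2 with a charge of -0.01 e.

Now the energies, with their convention: what follows is electronic energy at B3LYP-D3/TZVP in the gas phase wherever nothing else is named, with each barrier counted from the separate reactants, each as the data set optimised it on its own. The energies are the RGD1 data set's own, at B3LYP-D3/TZVP; the set assigned the saddle point to this reaction with a trained classifier and reports no path followed from it at a DFT level; bond orders and charges are ours, at B3LYP-D3(BJ)/def2-SVP on the data set's geometries.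

How high is the saddle point? The calculation gives a barrier of 47.3 kcal/mol in electronic energy at B3LYP-D3/TZVP in the gas phase (above the separate reactants, each as the data set optimised it on its own).

How do the two sides compare? The calculation gives a reaction energy of -13.2 kcal/mol in electronic energy at B3LYP-D3/TZVP in the gas phase (between the molecules of the two sides, each as the data set optimised it on its own).

And what does opening the ring again cost? For the way back the calculation gives a reverse barrier of 60.5 kcal/mol in electronic energy at B3LYP-D3/TZVP in the gas phase (above the product as the data set optimised it on its own).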